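Note to self, start from the drawing and from what sits at the reacting atoms: `[CH:5]#[N+:6][NH-:8].Fc1cc(F)cc(C[C:4]#[CH:2])c1>>Fc1cc(F)cc(C[c:4]2[nH:8][n:6][cH:5][cH:2]2)c1`. The step drawn here, read from left to right, is a 1,3-dipolar cycloaddition of a nitrile imine to an alkyne. In `[CH:5]#[N+:6][NH-:8]` both ends of the three-atom chain carry one hydrogen: C5 is triple-bonded to N6, and N8 hangs on N6. N6 has the formal positive charge, N8 the formal negative one. `[CH:2]#[C:4]Cc1cc(F)cc(F)c1` is a terminal alkyne: C2 carries one hydrogen, and C4 carries a methylene group that links it to a phenyl ring with two fluorines, both meta to that methylene. Two bonds form: C5-C2, which joins the two hydrogen-bearing carbons, and N8-C4, which joins N8 to the alkyne carbon with the methylene. C5-N6 and C2-C4 each drop to a double bond in a Kekulé drawing of the product. In that product, `Fc1cc(F)cc(C[c:4]2[cH:2][cH:5][n:6][nH:8]2)c1`, the formal charges are gone, and a five-membered ring holds both nitrogens side by side, with the methylene-bearing C4 next to N8. The level is B3LYP-D3(BJ)/def2-SVP throughout, and the kind of energy is electronic; the zero of every barrier is the separated molecules; the structures are the gas-phase ones throughout, and a solvent model is laid on them in single-point calculations. In the gas phase this step's barrier is 4.3 kcal/mol; in a conductor-like polarizable continuum model of acetonitrile it is 7.3 kcal/mol, a shift of +3.0 kcal/mol with the change of medium. Looking at all 341 counted steps of this class, the shift of the barrier has +2.1 kcal/mol as its median and +1.3 kcal/mol to +3.1 kcal/mol as the span of eight in ten; this step is one of the counted; it lies within that span. If a further step of this class is in question, the barrier in the conductor-like model of acetonitrile is estimated as the one in the gas phase plus 2.1 kcal/mol; the margin that goes with the estimate is 1.0 kcal/mol (so far does the span reach from its median); such a margin leaves the continuum model's own error aside. Carried out on this step, the rule gives 4.3 kcal/mol plus 2.1 kcal/mol, that is 6.4 kcal/mol, while the conductor-like model of acetonitrile gives 7.3 kcal/mol, and that leaves 0.9 kcal/mol, inside the margin; with nothing added the gap would be 3.0 kcal/mol.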